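Looking at `[H]/N=[C:6](/N)[CH2:1][CH2:4][N:2](C)C`, the forecaster thought first of the dimethylamino nitrogen N2 as a lone pair that could reach over to the amidine carbon C6. The bond list is read straight off the drawn reaction, `[H]/N=[C:6](/N)[CH2:1][CH2:4][N:2](C)C>>[CH2:1]=[CH2:4].[H]/N=[C:6](\N)[N:2](C)C`. N2-C6 forms. C1-C6 breaks, and C4-N2 breaks. The products are ethene, `[CH2:1]=[CH2:4]`, and the molecule `[H]/N=[C:6](\N)[N:2](C)C`, in which C6 carries three nitrogens. The reacting atoms N2, C4, C1 and C6 form a ring of four atoms at the transition state.

On the barrier, the forecaster reasoned that a small cyclic arrangement gives poor orbital overlap, so it expected the climb to be costly. It thought that some relief should come from the lone pair on N2 attacking C6, which it pictured as electrophilic with the imine nitrogen there to take up electron density. On position, the forecaster argued that the delocalisation over three nitrogens in the product should pull the saddle point toward the reactant side. It reasoned on the other hand that two sigma bonds are traded for one sigma bond and one pi bond, so the energy balance should come out near even. The forecaster concluded that the transition state would be central. On geometry, the forecaster pictured the two nitrogen-carbon contacts as changing hand in hand. It expected C4-N2 to be stretched beyond a normal single bond, and it expected N2-C6 to be long as well.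

Bond orders (Wiberg, IAO basis) and IAO charges are ours, at B3LYP-D3(BJ)/def2-SVP on the geometries of the RGD1 data set. The saddle point and the energies are that set's own: electronic energies at B3LYP-D3/TZVP in the gas phase, each side as the set optimised it, each molecule on its own. The set assigned the saddle point to this reaction with a trained classifier, and it reports no path followed from it at a DFT level.

Geometry comes before energies in these notes. For the new bond, the optimised saddle point has an N2-C6 distance of 1.57 Å at the transition state. On that contact, the forecast of 1.95 Å for N2-C6 is 0.38 Å longer than the calculated value. The other bond to nitrogen shows a C4-N2 distance of 1.64 Å. The forecast of 2.05 Å for C4-N2 is 0.41 Å longer than the calculated value. The third changing bond is the carbon-carbon one to the amidine carbon, with a C1-C6 distance of 2.42 Å.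

Next question for myself: how far has each bond come in terms of bond order? Computed values are an N2-C6 bond order of 0.80 and a C4-N2 bond order of 0.73. Comparing the two breaking bonds, the bond order of C1-C6 at the transition state, 0.24, is smaller than that of C4-N2, 0.73. The ethene carbons have a C4-C1 bond order of 1.20 at the transition state. As shares of the change: N2-C6 has made 70% of its change in bond order, and C4-N2 has made 28% of its change in bond order. So N2-C6 runs ahead of C4-N2, rather than changing hand in hand with it as the forecaster pictured. For the remaining bond, C1-C6 has made 75% of its change in bond order. Worth noting for later that on average the three forming and breaking bonds stand at 58% of their change in bond order. Regarding where the saddle point sits, the blind forecast that the transition state would be central holds: the transition state is central.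

Now the energies. The balance between the two sides is a reaction energy that comes to 19.7 kcal/mol. At this level, with the products taken separately, that is more uphill than the near-even balance the forecaster expected. The way back has a 57.4 kcal/mol reverse barrier above the separate products. In the forward direction the calculation finds a barrier above the reactant that comes to 77.1 kcal/mol. As for this height, the blind forecast of 55.0 kcal/mol for the barrier lies 22.1 kcal/mol under the calculated value.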